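The reactant `C/[N:5]=[N+:7](\C)[N-:6]c1cccc(F)c1` is a chain of three nitrogens. N5 at one end carries a methyl group, the central N7 carries another methyl group, and N6 at the other end carries a phenyl ring with a fluorine atom meta to the nitrogen. As drawn, N5 and N7 share a double bond and N7 and N6 share a single bond; N7 bears the formal positive charge and N6 the formal negative charge. Its partner `Cl[C:2]#[CH:9]` is an alkyne: C2 carries a chlorine atom, C9 carries a hydrogen atom, and a triple bond joins them.

Which atoms can meet? The ends of the nitrogen chain are N5 and N6, and the ends of the triple bond are C2 and C9. Each end of the chain can take one carbon, and there are two ways to pair them.

Which pairing does this step take? The product is `C[N:5]1[N:7](C)[N:6](c2cccc(F)c2)[CH:9]=[C:2]1Cl`. N5, with its methyl group, is bonded to C2, which bears the chlorine atom. N6, with its fluorinated ring, is bonded to C9, which bears the hydrogen atom.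

What happens to the bonds? N5-C2 and N6-C9 form in the same step. N5-N7 drops to a single bond, and C2-C9 is a double bond in the product.

What does the product look like? Three nitrogens and two carbons make up a ring of five atoms. Every substituent stays on its atom: the methyl groups on N5 and N7, the fluorinated ring on N6, chlorine on C2 and hydrogen on C9. Every bond of the ring except C2-C9 is single, and the product as drawn bears no formal charges.

How high is the barrier of this step?

Energies are electronic, at B3LYP-D3(BJ)/def2-SVP; the barrier is counted from the complex of the two partners; each number in a solvent rests on single points at the gas-phase geometries and is set against the gas phase; 0.5 kcal/mol or less counts as about the same. The saddle point in question is the one at which the reacting atoms form a ring of five atoms. The calculation finds a barrier of 13.5 kcal/mol in the gas phase. In acetonitrile the conductor-like model raises the barrier by 2.1 kcal/mol and SMD raises it by 1.0 kcal/mol. In toluene the conductor-like model raises the barrier by 1.2 kcal/mol and SMD lowers it by 0.3 kcal/mol: the second counts as about the same as in the gas phase. Of the two solvents in the conductor-like model, acetonitrile gives the higher barrier, by 0.9 kcal/mol.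

Which atoms take part in the bond changes?

Charges are IAO charges. The labelled atoms are N5, N7 and N6 of the nitrogen chain with C2 and C9 of the alkyne, and the bonds changing at them are the new N5-C2 and N6-C9 and the existing N5-N7, N7-N6 and C2-C9. At the transition state the labelled atoms bear 0.21 e less charge, signs aside, than at the reactant end of the path. Of every 100 steps computed alike whose labelled atoms bear over 0.10 e less charge, signs aside, at the transition state, acetonitrile in the conductor-like model lowers the barrier in 31, leaves it about the same in 35 and raises it in 34: this step is one of the 34 with the higher barrier; in SMD acetonitrile raises this step's barrier.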